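`CC(=O)/[CH:3]=[N+:8](/C)[O-:7].C1COC(C[C:5]#[CH:2])O1`

What is the barrier of this step, and how does its number depend on the kind of energy quoted? C3 carries an acetyl group and a double bond to N8; N8 carries a methyl group and the oxygen O7. C5 is the inner carbon of a terminal triple bond, and a methylene group links it to a dioxolane ring, whereas C2 at the outer end bears only hydrogen. The step as drawn is `CC(=O)/[CH:3]=[N+:8](/C)[O-:7].C1COC(C[C:5]#[CH:2])O1>>CC(=O)[C@H:3]1[N:8](C)[O:7][C:5](CC2OCCO2)=[CH:2]1`. As drawn, from left to right, this step is a 1,3-dipolar cycloaddition of a nitrone to an alkyne. C3-C2 and O7-C5 form, closing a five-membered ring of C3, N8, O7, C5 and C2. C3-N8 drops to a single bond, and C2-C5 drops to a double bond.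

The forecaster reasoned that the acetyl group would withdraw electron density from the nitrone and lower its orbitals. It expected an activated nitrone and a terminal alkyne to meet a barrier typical of such a pair. The forecaster argued that turning a triple bond into a double bond and gaining the new carbon-oxygen bond should make the step strongly downhill. It expected the lost conjugation between the acetyl group and the nitrone to pull that back, along with the weak nitrogen-oxygen bond.

For everything below, energies are given in electronic energy at ωB97M-V/def2-TZVP//B3LYP-D3(BJ)/def2-SVP in the gas phase and a barrier is counted from the separated molecules, unless something else is named. The step has a barrier that comes to 10.2 kcal/mol in electronic energy above the separated molecules at ωB97M-V/def2-TZVP//B3LYP-D3(BJ)/def2-SVP in the gas phase. The blind forecast of 16.0 kcal/mol for the barrier in electronic energy above the separated molecules at ωB97M-V/def2-TZVP//B3LYP-D3(BJ)/def2-SVP in the gas phase turned out 5.8 kcal/mol too high.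

Taking the kinds of energy in turn, the zero-point correction brings a barrier that comes to 11.0 kcal/mol in electronic energy with zero-point energy above the separated molecules at ωB97M-V/def2-TZVP//B3LYP-D3(BJ)/def2-SVP in the gas phase. Next stands a barrier that comes to 10.6 kcal/mol in enthalpy above the separated molecules at ωB97M-V/def2-TZVP//B3LYP-D3(BJ)/def2-SVP in the gas phase. At B3LYP-D3(BJ)/def2-SVP in the gas phase, enthalpy in place of electronic energy moves the barrier, counted from the separated molecules, by 0.4 kcal/mol: the two values count as about the same. Free energy enters with a barrier that comes to 24.1 kcal/mol in free energy (harmonic, 1 atm) above the separated molecules at ωB97M-V/def2-TZVP//B3LYP-D3(BJ)/def2-SVP in the gas phase. At B3LYP-D3(BJ)/def2-SVP in the gas phase, free energy (harmonic, 1 atm) in place of electronic energy raises the barrier, counted from the separated molecules, by 13.9 kcal/mol. Another treatment of the low modes gives a barrier that comes to 25.0 kcal/mol in free energy (low modes after Grimme, 1 atm) above the separated molecules at ωB97M-V/def2-TZVP//B3LYP-D3(BJ)/def2-SVP in the gas phase.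

The standard state of a free energy names the pressure or concentration at which each species is counted, and for dissolved molecules that is a fixed concentration. At that concentration the two free energies are a barrier that comes to 22.2 kcal/mol in free energy (harmonic, 1 M) above the separated molecules at ωB97M-V/def2-TZVP//B3LYP-D3(BJ)/def2-SVP in the gas phase and a barrier that comes to 23.1 kcal/mol in free energy (low modes after Grimme, 1 M) above the separated molecules at ωB97M-V/def2-TZVP//B3LYP-D3(BJ)/def2-SVP in the gas phase.

The step leads to the ring product. The path shows a reaction energy of -37.9 kcal/mol in electronic energy between the minima at the two ends of the path at B3LYP-D3(BJ)/def2-SVP in the gas phase. The step has a reaction energy of -44.5 kcal/mol in electronic energy between the minima at the two ends of the path at ωB97M-V/def2-TZVP//B3LYP-D3(BJ)/def2-SVP in the gas phase. It also has a reaction energy of -52.5 kcal/mol in electronic energy between the separate, relaxed molecules of the two sides at ωB97M-V/def2-TZVP//B3LYP-D3(BJ)/def2-SVP in the gas phase. The blind forecast of -44.0 kcal/mol for the reaction energy in electronic energy between the separate, relaxed molecules of the two sides at ωB97M-V/def2-TZVP//B3LYP-D3(BJ)/def2-SVP in the gas phase turned out 8.5 kcal/mol too high.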